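I start with the drawing: `COC(=O)[C:8](C(C)=O)=[N+:6]=[N-:9].C/[CH:7]=[CH:4]\[N+](=O)[O-]>>COC(=O)[C@@:8]1(C(C)=O)[N:6]=[N:9][C@H:4]([N+](=O)[O-])[C@@H:7]1C`. C8 carries an ester group and an acetyl group. It is also bonded to N6, and N9 stands at the end of that chain. On the alkene, C7 carries a methyl group and C4 carries a nitro group. Two bonds form: C8-C7 and N9-C4. C8-N6 drops to a single bond. C7-C4 drops to a single bond. The product has a ring of five atoms with a double bond between N6 and N9. C8 ends up as a quaternary centre, and C7 joins it to the nitro-bearing C4.

As drawn, from left to right, this step is a 1,3-dipolar cycloaddition of a diazo compound to an alkene.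

Now the forecast. The forecaster reasoned that both partners would be electron-poor. It thought the two carbonyl groups would make the dipole a poorer nucleophile. The forecaster expected the new quaternary centre to raise the barrier. It expected the lost conjugation of the diazo carbon with its carbonyl groups to raise the barrier as well. For the energy of the whole step, the forecaster reasoned that turning two pi bonds into two sigma bonds should release a great deal of energy. It also expected the dipole to give up the delocalisation of its carbon's charge into the ester and the ketone. The forecaster judged that the quaternary centre would temper the gain too.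

I need a height now. Unless the sentence names something else, read every energy as electronic energy at ωB97M-V/def2-TZVP on geometries from B3LYP-D3(BJ)/def2-SVP in the gas phase and every barrier as measured from the separated molecules. The calculation gives this step a barrier that comes to 23.0 kcal/mol in electronic energy above the separated molecules at ωB97M-V/def2-TZVP//B3LYP-D3(BJ)/def2-SVP in the gas phase. As for the height, the blind forecast of 18.0 kcal/mol for the barrier in electronic energy above the separated molecules at ωB97M-V/def2-TZVP//B3LYP-D3(BJ)/def2-SVP in the gas phase came out 5.0 kcal/mol too low.

I go through the kinds of energy one at a time. With zero-point energy I have a barrier that comes to 24.3 kcal/mol in electronic energy with zero-point energy above the separated molecules at ωB97M-V/def2-TZVP//B3LYP-D3(BJ)/def2-SVP in the gas phase. Enthalpy gives a barrier that comes to 23.6 kcal/mol in enthalpy above the separated molecules at ωB97M-V/def2-TZVP//B3LYP-D3(BJ)/def2-SVP in the gas phase. For free energy I take a barrier that comes to 38.6 kcal/mol in free energy (harmonic, 1 atm) above the separated molecules at ωB97M-V/def2-TZVP//B3LYP-D3(BJ)/def2-SVP in the gas phase.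

Next come the low modes. The treatment after Grimme gives each vibration an entropy between that of a harmonic oscillator and that of a free rotor, closer to the rotor the softer the vibration, while zero-point energy and enthalpy stay harmonic. That treatment brings me to a barrier that comes to 39.0 kcal/mol in free energy (low modes after Grimme, 1 atm) above the separated molecules at ωB97M-V/def2-TZVP//B3LYP-D3(BJ)/def2-SVP in the gas phase.

The standard state is the last switch. The harmonic route leaves me with a barrier that comes to 36.7 kcal/mol in free energy (harmonic, 1 M) above the separated molecules at ωB97M-V/def2-TZVP//B3LYP-D3(BJ)/def2-SVP in the gas phase. The Grimme route leaves me with a barrier that comes to 37.1 kcal/mol in free energy (low modes after Grimme, 1 M) above the separated molecules at ωB97M-V/def2-TZVP//B3LYP-D3(BJ)/def2-SVP in the gas phase.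

I keep the geometries and go through the levels. With the saddle point and the minima on both sides kept as optimised at B3LYP-D3(BJ)/def2-SVP, the barrier in electronic energy above the separated molecules in the gas phase comes to 17.5 kcal/mol at B3LYP-D3(BJ)/def2-SVP, 16.4 kcal/mol at B3LYP-D3(BJ)/6-31G(d), 16.8 kcal/mol at PBE0-D3(BJ)/def2-SVP and 23.0 kcal/mol at ωB97M-V/def2-TZVP. First the other basis: set against B3LYP-D3(BJ)/def2-SVP, B3LYP-D3(BJ)/6-31G(d)//B3LYP-D3(BJ)/def2-SVP lowers the barrier, counted from the separated molecules, by 1.1 kcal/mol; both barriers are in electronic energy in the gas phase. Then the other functional: set against B3LYP-D3(BJ)/def2-SVP, PBE0-D3(BJ)/def2-SVP//B3LYP-D3(BJ)/def2-SVP moves the barrier, counted from the separated molecules, by 0.7 kcal/mol: the two values count as about the same; both barriers are in electronic energy in the gas phase.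

Where does the step lead? The step has a reaction energy of -15.9 kcal/mol in electronic energy between the minima at the two ends of the path at ωB97M-V/def2-TZVP//B3LYP-D3(BJ)/def2-SVP in the gas phase. It also has a reaction energy of -7.1 kcal/mol in electronic energy between the minima at the two ends of the path at B3LYP-D3(BJ)/def2-SVP in the gas phase. The calculation adds a reaction energy of -22.4 kcal/mol in electronic energy between the separate, relaxed molecules of the two sides at ωB97M-V/def2-TZVP//B3LYP-D3(BJ)/def2-SVP in the gas phase. The blind forecast of -26.0 kcal/mol for the reaction energy in electronic energy between the separate, relaxed molecules of the two sides at ωB97M-V/def2-TZVP//B3LYP-D3(BJ)/def2-SVP in the gas phase came out 3.6 kcal/mol too low.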